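The question is which bonds change when this ketene closes to a ring, and what correction and what margin belong to the barrier of such a step.

In the reaction `O=[C:3]=[C:2](OC(F)(F)F)/[CH:6]=[CH:4]\[CH:8]=[CH2:5]>>O=[C:3]1[CH2:5][CH:8]=[CH:4][CH:6]=[C:2]1OC(F)(F)F`, a trifluoromethoxy group sits on C2, and C2 is bonded to C3, the ketene carbon that bears the oxygen. C6, C4 and C8 each carry one hydrogen and no other group, and C5 is a methylene end with two hydrogens.

The step drawn here, read from left to right, is a six-electron ring closure of a dienylketene to a cyclohexa-2,4-dienone.

The reactant is an open chain of six carbons, running C3, C2, C6, C4, C8, C5. It holds three carbon-carbon double bonds in a row: C3-C2 of the ketene, which shares C3 with the carbon-oxygen double bond; C6-C4 in the middle, with C2 and C8 drawn cis across it; and C8-C5 at the methylene end. C2-C6 and C4-C8 are drawn as single bonds between them.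

One bond forms: C3-C5 joins the ketene carbon to the methylene end, and the two ends of the chain become neighbours in a six-membered ring. No bond breaks. C3-C2 drops to a single bond, C6-C4 drops to a single bond, and C8-C5 drops to a single bond. C2-C6 rises to a double bond, and C4-C8 rises to a double bond. The carbon-oxygen double bond at C3 stands on both sides of the arrow, and so does the bond from C2 to the oxygen of the trifluoromethoxy group.

New in the product is the carbocycle: C3 is now a ring ketone carbon bonded to C5, C5 is a ring methylene carbon, and C2 bears the trifluoromethoxy group on a ring double bond to C6.

B3LYP-D3(BJ)/def2-SVP for energies, geometries and harmonic frequencies alike, an ideal gas at 298.15 K and 1 atm; in this class one molecule passes through the saddle point, and barriers count from the reactant at its lowest located minimum. The Gibbs free energy of activation is the electronic barrier plus the changes in zero-point energy and thermal enthalpy, plus the entropy term, which is minus the temperature times the change in entropy. In electronic energy 6.3 kcal/mol, in free energy 7.0 kcal/mol: this reaction's correction comes to +0.7 kcal/mol. One molecule keeps its translation and nearly all its rotation: the entropy term alone comes to +1.8 kcal/mol. Over 66 counted reactions of the class: a median of +1.3 kcal/mol, +0.7 kcal/mol to +2.1 kcal/mol for four in five; here it lies at the lower end of that range. A margin of 0.8 kcal/mol around the electronic barrier plus 1.3 kcal/mol took in at least four in five of these reactions: keep it for a further reaction. This reaction's own sum, 7.6 kcal/mol, misses the computed 7.0 kcal/mol by 0.6 kcal/mol: inside the margin.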